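Notes to self on the rearrangement `COC/[CH:9]=[CH:8]/[O:5][CH2:2][CH:7]=[CH2:4]>>COC[C@H:9]([CH2:4][CH:7]=[CH2:2])[CH:8]=[O:5]`. Start with what sits where in the reactant `COC/[CH:9]=[CH:8]/[O:5][CH2:2][CH:7]=[CH2:4]`. O5 is the ether oxygen in the middle. On one side it carries the allyl group, joined through the methylene C2, with C7 next and the terminal methylene C4 at the end. On the other side it is bonded to C8, which is double-bonded to C9. C9 bears the methoxymethyl group, and C8 bears only a hydrogen besides O5 and C9.

Bookkeeping from the drawn structures: C9-C4 forms and O5-C2 breaks. C8-O5 rises to a double bond, which gives the aldehyde. C2-C7 rises to a double bond, C9-C8 drops to a single bond, and C7-C4 drops to a single bond. C9 ends up with four different neighbours, so it is a new stereocentre in the product `COC[C@H:9]([CH2:4][CH:7]=[CH2:2])[CH:8]=[O:5]`. At the transition state the reacting atoms form a ring of six atoms, and the shape on this path is a boat.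

What would one guess from the structures alone? The forecaster reasoned that the boat shape should cost something extra over a chair. It also thought that the group on C9 would have to come close to the allyl end, and it expected that to add to the cost. The forecaster assumed that the oxygen would help the methylene carbon as their bond loosens, so it expected a barrier in the ordinary range for this kind of shift. On the sequence, the forecaster judged the carbon-oxygen bond to be the weaker of the two, and it expected that bond to stretch while the new carbon-carbon bond would still be long. The forecaster assumed an exothermic reaction, so it expected the transition state before the midpoint. It pictured one continuous passage, and no intermediate was expected.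

Now the calculation, walking from the reactant end. Conventions before anything else: energies are given in electronic energy at B3LYP-D3(BJ)/def2-SVP in the gas phase, unless something else is named, and a barrier is counted from the minimum at the reactant end of the path. Also, bond orders are Wiberg bond orders in the IAO basis.

The thing to watch on the way up is the pair of contacts that close the ring on its two sides. 25% into the stretch of the path in which the bonds change, the electronic energy at B3LYP-D3(BJ)/def2-SVP in the gas phase stands at 26.6 kcal/mol above the minimum at the reactant end of the path; C9-C4 is 2.56 Å long (bond order 0.13), O5-C2 is 1.81 Å long (0.59).

How high is the top? The path passes over a barrier in electronic energy above the minimum at the reactant end of the path at B3LYP-D3(BJ)/def2-SVP in the gas phase that comes to 29.1 kcal/mol. A single-point check on the same geometry has a barrier in electronic energy above the minimum at the reactant end of the path at ωB97M-V/def2-TZVP//B3LYP-D3(BJ)/def2-SVP in the gas phase that comes to 35.8 kcal/mol. Regarding the height, the blind forecast of 32.0 kcal/mol for the barrier in electronic energy above the minimum at the reactant end of the path at B3LYP-D3(BJ)/def2-SVP in the gas phase was 2.9 kcal/mol too high.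

Where along the stretch does the top lie? The transition state comes at 40% of the stretch of the path in which the bonds change. On its position, the blind forecast that the transition state would be early does not hold: judged by how far the bond changes have come, the transition state is central.

Next, look at the same two contacts on the product side of the top. 76% into the stretch of the path in which the bonds change, the electronic energy at B3LYP-D3(BJ)/def2-SVP in the gas phase stands at 15.8 kcal/mol above the minimum at the reactant end of the path; C9-C4 is 1.98 Å long (bond order 0.72), O5-C2 is 2.36 Å long (0.07).

Do the two bonds change side by side? O5-C2 reaches half of its change at 33% of the stretch of the path in which the bonds change, whereas C9-C4 reaches half of its change at 57% of that stretch. As for the sequence, the blind forecast that O5-C2 would change before C9-C4 along the path holds: along the path C9-C4 lags behind O5-C2.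

Remaining question: what shape does the whole profile have? The forecast that the path would run in one stage holds: the path has a single stage.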